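`CC(=O)/[CH:1]=[N+:8](/C)[O-:6].C1CC1[N:4]=[CH2:5]`

Notes to self on this step. Two bonds have to be made: C1-C5 forms and O6-N4 forms. No bond is drawn as breaking outright. C1-N8 drops to a single bond, and C5-N4 drops to a single bond. The reaction as drawn: `CC(=O)/[CH:1]=[N+:8](/C)[O-:6].C1CC1[N:4]=[CH2:5]>>CC(=O)[C@@H:1]1[N:8](C)[O:6][N:4](C2CC2)[CH2:5]1`. As drawn, from left to right, this step is a 1,3-dipolar cycloaddition of a nitrone to an imine. This way round is one of two ways in which these two partners could add; calculation alone does not settle which way such partners take in an experiment.

Now the structures, atom by atom. In the nitrone `CC(=O)/[CH:1]=[N+:8](/C)[O-:6]`, C1 carries the carbonyl group and one hydrogen and is double-bonded to N8. N8 carries a methyl group and the formal positive charge. O6 sits on N8, singly bonded, with the formal negative charge. In the imine `C1CC1[N:4]=[CH2:5]`, N4 carries the cyclopropyl group and is double-bonded to C5, a methylene end.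

C1 bonds to C5 and O6 bonds to N4, and the ring of `CC(=O)[C@@H:1]1[N:8](C)[O:6][N:4](C2CC2)[CH2:5]1` closes: five atoms, running C1, N8, O6, N4, C5. O6 now stands between the two nitrogens, N8 and N4, and C5 is a ring methylene between C1 and N4. The methyl group stays on N8, and the three-membered ring stays on N4. The carbonyl group stays on C1, drawn unchanged. The transition state on this path is endo, and the carbonyl group on C1 is s-trans.

Now along the path, from the reactant end. The level is B3LYP-D3(BJ)/def2-SVP in the gas phase, the energies are given in electronic energy and a barrier is counted from the complex of the two partners, unless something else is named. Bond orders are Wiberg bond orders in the IAO basis. The atoms to watch are C1 and C5 on one side of the ring, O6 and N4 on the other. 26% of the way along the stretch of the path in which the bonds change, the electronic energy at B3LYP-D3(BJ)/def2-SVP in the gas phase lies 20.5 kcal/mol above the complex of the two partners; C1-C5 measures 2.23 Å (bond order 0.19), O6-N4 measures 2.40 Å (0.11).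

Where does the transition state lie? Judged by how far the bond changes have come at the transition state, 49% on average (under 40% early, over 60% late), the transition state is central; the per cent of the stretch says where it lies on the way, which is another measure. 51% of the stretch of the path in which the bonds change lies before the transition state.

How high is it? The calculation gives a barrier of 29.2 kcal/mol above the complex of the two partners, in electronic energy at B3LYP-D3(BJ)/def2-SVP in the gas phase. Beside it stands a barrier of 32.0 kcal/mol above the complex of the two partners, in electronic energy at ωB97M-V/def2-TZVP//B3LYP-D3(BJ)/def2-SVP in the gas phase.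

Do C1-C5 and O6-N4 change together or one after the other? Along the path C1-C5 changes before O6-N4. In figures, C1-C5 is half changed at 45% of the stretch of the path in which the bonds change, and O6-N4 is half changed at 64% of that stretch. The path has a single stage.

Back to C1 and C5, and to O6 and N4. 75% of the way along the stretch of the path in which the bonds change, the electronic energy at B3LYP-D3(BJ)/def2-SVP in the gas phase lies 25.3 kcal/mol above the complex of the two partners; C1-C5 measures 1.62 Å (bond order 0.86), O6-N4 measures 1.94 Å (0.55).

At 75% of that stretch the path is not yet at its end: the energy there lies 9.9 kcal/mol above the minimum at the product end of the path. The calculation puts the two minima at a 15.4 kcal/mol reaction energy between the minima at the two ends of the path, in electronic energy at B3LYP-D3(BJ)/def2-SVP in the gas phase. For steps much like this one the more reliable ωB97M-V/def2-TZVP puts the reaction energy about 8 kcal/mol lower than B3LYP-D3(BJ)/def2-SVP does, which would make it about +7 kcal/mol for this step.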